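`N#Cc1ccc([N:4]=[N+:5]=[N-:7])cc1.C/[CH:2]=[CH:9]/C=O>>C[C@@H:2]1[N:4](c2ccc(C#N)cc2)[N:5]=[N:7][C@H:9]1C=O`

`C[Si](C)(C)[N:4]=[N+:5]=[N-:7].C/[CH:2]=[CH:9]/C=O>>C[Si](C)(C)[N:4]1[N:5]=[N:7][C@H:9](C=O)[C@H:2]1C`

One class holds both reactions shown: taken from left to right as drawn, either one is a 1,3-dipolar cycloaddition of an azide to an alkene.

The single change between the two structures is the group on N4: a 4-cyanophenyl group in the 4-cyanophenyl member, a trimethylsilyl group in the trimethylsilyl member. On the left-hand side of each reaction stand two molecules. One is an azide, its chain of three nitrogens running N4, N5, N7. The other is an alkene with a C2-C9 double bond, a methyl group on C2 and an aldehyde group on C9. On the right-hand side stands one molecule, built around a five-membered ring of N4, N5, N7, C9 and C2. In both members two bonds form, N4-C2 and N7-C9. C2-C9 drops to a single bond, and N4-N5 drops to a single bond. No connection between two atoms is gone. The formal plus charge on N5 and the formal minus charge on N7 stand on the left-hand side alone. The changed group is bonded directly to N4 on both sides, so it sits on an atom whose bonds change: the end of the azide chain on the left, a ring atom on the right. In the 4-cyanophenyl member a benzene ring carbon is bonded to N4, and the cyano group stands para to it, further off from the changing bonds. In the trimethylsilyl member silicon is bonded to N4 and carries the three methyl groups.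

The reaction energies compared are electronic ones, for the gas phase; either member's reaction energy is a difference between the separate, relaxed molecules of the two sides: right-hand side less left-hand side; lower means further towards the negative; at 1.0 kcal/mol or less apart, two reaction energies are too close to call; structures are not part of the comparison: reactants and products are those optimised at B3LYP-D3(BJ)/def2-SVP for both levels.

The 4-cyanophenyl member's reaction energy at B3LYP-D3(BJ)/def2-SVP amounts to -24.0 kcal/mol, the trimethylsilyl member's to -17.3 kcal/mol, so that the 4-cyanophenyl member lies 6.7 kcal/mol lower.

The reaction energies at ωB97M-V/def2-TZVP are -27.1 kcal/mol (the 4-cyanophenyl member) and -20.6 kcal/mol (the trimethylsilyl member), so that the 4-cyanophenyl member lies 6.5 kcal/mol lower.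

Run the trimethylsilyl member's reaction forwards and the 4-cyanophenyl member's backwards, on paper: the energy of that exchange is the trimethylsilyl member's reaction energy less the 4-cyanophenyl member's.

Putting ωB97M-V/def2-TZVP in place of B3LYP-D3(BJ)/def2-SVP shifts the 4-cyanophenyl member's reaction energy by -3.1 kcal/mol and the trimethylsilyl member's by -3.3 kcal/mol; the difference between the two changes by 0.2 kcal/mol, from +6.7 kcal/mol to +6.5 kcal/mol.

In this class, where 490 pairs of 505 reactions are counted, one reaction energy shifts by 2.9 kcal/mol and a pair's difference by 0.4 kcal/mol (median sizes); in eight pairs out of ten the difference changes by 0.9 kcal/mol at most; ranking is possible at B3LYP-D3(BJ)/def2-SVP for 350 pairs: at ωB97M-V/def2-TZVP the ranking comes out the same in 297, opposite in 3, too close to call in 50; this pair was itself counted.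

Given a further pair from this class, no correction is applied: the difference at B3LYP-D3(BJ)/def2-SVP is taken over at ωB97M-V/def2-TZVP, and eight times out of ten that misses by 0.9 kcal/mol or less; of the 350 ranked pairs the ranking survives in 297; one reaction energy alone shifts by 2.9 kcal/mol in the median, at least double the 0.4 kcal/mol of a difference; what is measured is the change of level, not the error of either level.

The rule, applied to this pair, misses by 0.2 kcal/mol, within the 0.9 kcal/mol allowed; the ranking is the same both times: the 4-cyanophenyl member lies lower at B3LYP-D3(BJ)/def2-SVP and at ωB97M-V/def2-TZVP.

How often such an estimate holds was counted on some computed cases of the class; for further cases it may hold less often.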